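The bonds to be made in `C[C:8]#[N+:1][CH2-:3].CCO[C:6](C)=[CH2:7]>>CCO[C@@:6]1(C)[C:8](C)=[N:1][CH2:3][CH2:7]1` are C8-C6 and C3-C7, and no bond is drawn as breaking outright. The step drawn here, read from left to right, is a 1,3-dipolar cycloaddition of a nitrile ylide to an alkene. The ylide `[CH2-:3][N+:1]#[C:8]C` is a chain of three reacting atoms: C8 carries a methyl group and a triple bond to N1, N1 carries the formal positive charge, and C3 is a methylene end with the formal negative charge. The alkene `[CH2:7]=[C:6](C)OCC` has two different ends. C6 carries a methyl group and an ethoxy group, while C7 is an unsubstituted methylene end. C6-C7 drops to a single bond. The product `CCO[C@:6]1(C)[CH2:7][CH2:3][N:1]=[C:8]1C` has a new five-membered ring of C6, C8, N1, C3 and C7, with a carbon-nitrogen double bond at C8 and no formal charges, and C6 bears the methyl group, the ethoxy group, C8 and C7 as its four neighbours. Counted from the separated molecules: electronic energies, gas phase, geometries from B3LYP-D3(BJ)/def2-SVP throughout. -8.0 kcal/mol: by so much this step's barrier moves from B3LYP/def2-SVP, 16.8 kcal/mol, to B3LYP-D3(BJ)/def2-SVP, 8.8 kcal/mol. Eight of ten of the 105 steps of its class computed alike show a move between -8.1 kcal/mol and -6.3 kcal/mol, with a median of -7.1 kcal/mol: this step lies inside that span. The barrier at B3LYP-D3(BJ)/def2-SVP of a next step computed alike is estimated by its barrier at B3LYP/def2-SVP with the class's median added, give or take 1.0 kcal/mol: eight of ten or more of the counted steps lay inside. With nothing added this step's barriers at B3LYP/def2-SVP and at B3LYP-D3(BJ)/def2-SVP lie 8.0 kcal/mol apart; the sum with the median, 9.7 kcal/mol, is 0.9 kcal/mol off, within the allowance. This step is not among the 105 steps counted.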